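Question: which bonds change in the step `c1ccc([C@H:5]([CH:3]=[CH2:7])[O:8][C:1]#[N:4])cc1>>c1ccc(/[CH:5]=[CH:3]\[CH2:7][N:4]=[C:1]=[O:8])cc1`, and how high is its barrier?

N4-C7 has to be made and O8-C5 has to be broken. The step drawn here, read from left to right, is a [3,3]-sigmatropic rearrangement of an allylic cyanate or thiocyanate to an isocyanate or isothiocyanate.

In the reactant, C5 is a stereocentre that carries a hydrogen, a phenyl ring, the oxygen O8 and the vinyl group, whose inner carbon is C3, with one hydrogen, and whose methylene end is C7. O8 links C5 to the cyano group, in which C1 is triply bonded to the terminal nitrogen N4. Two arms start at C5: O8, C1 and N4 on one side, C3 and C7 on the other. N4-C7 forms between the ends of these arms, and O8-C5, the bond that ties one arm to C5, is lost. At the saddle point the reacting atoms form a ring of six atoms, with C5, O8, C1, N4, C7 and C3 in that order around it. C1-O8, a single bond in the reactant, rises to a double bond. N4-C1, a triple bond in the reactant, drops to a double bond. C5-C3 rises to a double bond, and C3-C7 drops to a single bond. In the product, C7 is a methylene group that bears N4, and C1 is the central carbon of the isocyanate group, with O8 as its terminal atom. C5 is now an alkene carbon with a phenyl ring and one hydrogen, and the stereocentre of the reactant is gone. The phenyl ring on C5 and C7 on C3 stand cis across the new double bond, as drawn.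

On geometries from B3LYP-D3(BJ)/def2-SVP throughout: electronic energies in the gas phase, with barriers from the reactant at its lowest located minimum. The barrier of this step: 11.9 kcal/mol at B3LYP-D3(BJ)/def2-SVP; 18.1 kcal/mol at ωB97M-V/def2-TZVP; the move, +6.2 kcal/mol. The 165 steps of its class computed alike show +5.1 kcal/mol in the median for that change, eight of ten between +4.1 kcal/mol and +6.9 kcal/mol: this step lies inside that span. What to allow for on a next step of this class computed alike: 1.8 kcal/mol around the barrier at B3LYP-D3(BJ)/def2-SVP with the class's median added, as in eight of ten or more of these steps. Held against this step: the sum, 17.0 kcal/mol, lies 1.1 kcal/mol from the barrier at ωB97M-V/def2-TZVP, 18.1 kcal/mol: inside the allowance.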